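`Cl[C:2]1=[CH:7][CH:6]=[CH:3]C1.CC(=O)OC[CH:5]=[O:1]`

Student: Four dienes meet one aldehyde, and they differ in nothing except the group on C2: what do I look at?

Tutor: When that group changes, what else changes along with the barrier? Let us begin with the drawing, and take the chloro member as our model: `Cl[C:2]1=[CH:7][CH:6]=[CH:3]C1.CC(=O)OC[CH:5]=[O:1]>>CC(=O)OC[C@@H:5]1[C@:2]2(Cl)C[C@@H:3]([CH:6]=[CH:7]2)[O:1]1`. Read the diene along its chain: C2, C7, C6 and C3, with a methylene carbon closing a ring of five. The aldehyde `CC(=O)OC[CH:5]=[O:1]` brings its carbon C5 and its oxygen O1, and an acetoxymethyl group sits on C5.

Now ask which bonds are made. Two bonds form, C2-C5 and C3-O1, and no bond breaks outright. Along the way C5-O1 drops to a single bond, C7-C6 rises to a double bond, and C2-C7 and C6-C3 drop to single bonds. At the transition state the reacting atoms form a ring of six atoms. The product is `CC(=O)OC[C@H:5]1[O:1][C@@H:3]2[CH:6]=[CH:7][C@@:2]1(Cl)C2`, and there C2 still carries its group.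

What differs, then? Here are the other three dienes: the methyl member has `C[C:2]1=[CH:7][CH:6]=[CH:3]C1`, the methoxy member has `CO[C:2]1=[CH:7][CH:6]=[CH:3]C1` and the ethyl member has `CC[C:2]1=[CH:7][CH:6]=[CH:3]C1`. In each of them the group stands directly on C2, a reacting atom, the one that bonds to C5. C3, at the other end of the diene, carries a hydrogen throughout. You can sort the four by the atom attached to C2. In the methyl and ethyl members that atom is carbon; in the chloro member it is chlorine, and in the methoxy member it is oxygen.

How high is the climb for each? We need a convention for the energies: unless something else is named, barriers are counted from the separated molecules and given in electronic energy, in the gas phase, at ωB97M-V/def2-TZVP//B3LYP-D3(BJ)/def2-SVP. The members are compared by their exo transition states, and the endo ones are left out. Setting two members side by side, the barrier in electronic energy above the separated molecules at ωB97M-V/def2-TZVP//B3LYP-D3(BJ)/def2-SVP in the gas phase for the chloro member, 21.1 kcal/mol, and that for the methyl member, 22.0 kcal/mol, are about the same. For the methoxy group the calculation arrives at a barrier for the methoxy member of 22.3 kcal/mol in electronic energy above the separated molecules at ωB97M-V/def2-TZVP//B3LYP-D3(BJ)/def2-SVP in the gas phase. The remaining diene comes in with a barrier for the ethyl member of 21.3 kcal/mol in electronic energy above the separated molecules at ωB97M-V/def2-TZVP//B3LYP-D3(BJ)/def2-SVP in the gas phase. The four together cover a range of 1.2 kcal/mol between the lowest and the highest value of the barrier in electronic energy above the separated molecules at ωB97M-V/def2-TZVP//B3LYP-D3(BJ)/def2-SVP in the gas phase in the series.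

Now take the other quantities one at a time, and place each beside those barriers for yourself. What does the reaction energy do from member to member? In rising order of the reaction energy in electronic energy between the separate, relaxed molecules of the two sides at ωB97M-V/def2-TZVP//B3LYP-D3(BJ)/def2-SVP in the gas phase: the chloro member, -13.3 kcal/mol, and the methyl member, -12.6 kcal/mol, and the ethyl member, -12.5 kcal/mol, about the same; the methoxy member, -9.7 kcal/mol.

Next, go to the saddle point and look at the new bonds. How long is C3-O1 in each member? In rising order of the length of C3-O1 at the transition state: the methoxy member, 1.98 Å; the ethyl member, 2.02 Å, and the methyl member, 2.02 Å, and the chloro member, 2.03 Å, about the same. The bond at the substituted carbon deserves the same question, since the group sits right on it. For C2-C5 we find a C2-C5 distance of 2.01 Å at the transition state of the chloro member and a C2-C5 distance of 2.04 Å at the transition state of the methyl member. The other two dienes show a C2-C5 distance of 2.01 Å at the transition state of the methoxy member and a C2-C5 distance of 2.03 Å at the transition state of the ethyl member.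

Lengths are one measure, and bond orders are another. How far have the new bonds come? We first define the measure: bond orders are Wiberg bond orders in the IAO basis, at B3LYP-D3(BJ)/def2-SVP. For the oxygen-bearing diene, the two forming bonds have made 48% of their change in bond order on average at the transition state of the methoxy member. In the chlorine-bearing diene, the two forming bonds have made 46% of their change in bond order on average at the transition state of the chloro member. Turning to the two carbon-bearing dienes, the two forming bonds have made 46% of their change in bond order on average at the transition state of the methyl member, and the two forming bonds have made 46% of their change in bond order on average at the transition state of the ethyl member. As for the position along the path, the transition state is central in all four members.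

One question remains: how evenly do the two new bonds change? The calculation has a synchronicity of 0.86 at the transition state of the chloro member and a synchronicity of 0.87 at the transition state of the ethyl member. The last pair of dienes come with a synchronicity of 0.88 at the transition state of the methyl member and a synchronicity of 0.92 at the transition state of the methoxy member.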